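`C1CC1[N+:6](=[CH2:8])[O-:2].CCS(=O)(=O)[C:1]#[N:4]`

Five atoms make up the ring in which the bonds change: C1, N4, C8, N6 and O2. The reaction as drawn is `C1CC1[N+:6](=[CH2:8])[O-:2].CCS(=O)(=O)[C:1]#[N:4]>>CCS(=O)(=O)[C:1]1=[N:4][CH2:8][N:6](C2CC2)[O:2]1`. The step drawn here, read from left to right, is a 1,3-dipolar cycloaddition of a nitrone to a nitrile.

Take the left side atom by atom. In `[CH2:8]=[N+:6]([O-:2])C1CC1`, N6 carries a formal positive charge and a cyclopropyl group, O2 carries the formal negative charge, and C8 is a methylene end joined to N6 by a double bond. In `CCS(=O)(=O)[C:1]#[N:4]`, C1 is the carbon of the cyano group, triple-bonded to N4, and its other bond goes to the sulfur of an ethylsulfonyl group. On the right stands `CCS(=O)(=O)[C:1]1=[N:4][CH2:8][N:6](C2CC2)[O:2]1`, which has a five-membered ring and no formal charges. The cyclopropyl group is still on N6, and the ethylsulfonyl group is still on C1. The three-membered ring of the cyclopropyl group is drawn unchanged.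

Reading across the arrow, two bonds form: C8-N4 joins the methylene end to the nitrogen of the cyano group, and O2-C1 joins the oxygen to the cyano carbon. C8-N6 drops to a single bond. C1-N4 is drawn triple on the left and double on the right. N6-O2 is drawn single on both sides.

Now for the path. What follows is electronic energy at B3LYP-D3(BJ)/def2-SVP in the gas phase wherever nothing else is named, with each barrier counted from the complex of the two partners. Bond orders are Wiberg bond orders in the IAO basis and charges are IAO charges. Along the path the bonds change in one stage.

The two atom pairs to watch are C8 with N4 and O2 with C1. 4% into the stretch of the path in which the bonds change, the electronic energy at B3LYP-D3(BJ)/def2-SVP in the gas phase stands at 3.5 kcal/mol above the complex of the two partners; C8-N4 is 2.60 Å long (bond order 0.06), O2-C1 is 2.32 Å long (0.11).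

Where does the transition state lie? The transition state comes at 56% of the stretch of the path in which the bonds change.

Read C8-N4 and O2-C1 once more at that spot. 56% into the stretch of the path in which the bonds change, the electronic energy at B3LYP-D3(BJ)/def2-SVP in the gas phase stands at 14.3 kcal/mol above the complex of the two partners; C8-N4 is 2.05 Å long (bond order 0.40), O2-C1 is 1.81 Å long (0.48). The point at 56% of that stretch is not the path's end: its energy stands 30.3 kcal/mol above the minimum at the product end of the path. The step has a reaction energy in electronic energy between the minima at the two ends of the path at B3LYP-D3(BJ)/def2-SVP in the gas phase that comes to -16.0 kcal/mol.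

How far have the two forming bonds come at the transition state? The two forming bonds have made 41% of their change in bond order at the transition state, on average: by that measure (under 40% early, over 60% late) it is central; where it lies on the way, in per cent of the stretch, is another measure.

How high is the barrier? The climb comes out as a 14.3 kcal/mol barrier in electronic energy above the complex of the two partners at B3LYP-D3(BJ)/def2-SVP in the gas phase. Beside it stands a 15.7 kcal/mol barrier in electronic energy above the complex of the two partners at ωB97M-V/def2-TZVP//B3LYP-D3(BJ)/def2-SVP in the gas phase.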